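I start at the reactant end, with every bond as drawn. The molecule is `C=[C:2]([O:1]/[C:3](C)=[N:8]\[H])[CH:6]=O`. I read the connections. O1 bridges C2 and C3. C3 carries a methyl group and is doubly bonded to N8. N8 holds H8. C2 carries a terminal methylene group and the aldehyde carbon C6.

Now the product side: `C[C:3]#[N:8]`, `C=[C:2]=[O:1]` and `[CH2:6]=O`. One molecule becomes three. I list what that takes. C3-O1 breaks. C2-C6 breaks. N8-H8 breaks. C6-H8 forms. That is three bonds broken and one made. C3-N8 goes from double as drawn to triple as drawn. C2-O1 rises to a double bond.

I trace the reacting atoms round: O1, C2, C6, H8, N8, C3, and back to O1. At the transition state they make a ring of six atoms. H8 crosses from N8 to C6.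

My questions are these. Do the four bonds change together or one after the other? Where on the path does the transition state lie? How high is it? What is left of the old bonds at the product end?

I need conventions before any number. For the energies, the level is B3LYP-D3(BJ)/def2-SVP in the gas phase and the energies are given in electronic energy, unless something else is named; a barrier is counted from the minimum at the reactant end of the path. For the bonds, by bond order is meant the Wiberg bond order in the IAO basis, by charge the IAO charge.

The sequence comes up now. O1 is the hinge between the two parts of the molecule, and H8 has to travel. I ask about these two events, and in the calculation along the path C3-O1 changes before N8-H8. I set the same link against the carbon-carbon link, and along the path C2-C6 lags behind C3-O1.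

Next, the top of the path. I look at four things there: the gap between C3 and O1, the position of H8 between N8 and C6, and the stretch in C2-C6. The computed path shows that 64% into the stretch of the path in which the bonds change, the electronic energy at B3LYP-D3(BJ)/def2-SVP in the gas phase stands at 71.9 kcal/mol above the minimum at the reactant end of the path; C6-H8 is 1.44 Å long (bond order 0.31), N8-H8 is 1.36 Å long (0.37), C3-O1 is 2.46 Å long (0.09), C2-C6 is 1.76 Å long (0.56).

That point is the summit, as the transition state comes at 64% of the stretch of the path in which the bonds change. The climb comes out as a 71.9 kcal/mol barrier in electronic energy above the minimum at the reactant end of the path at B3LYP-D3(BJ)/def2-SVP in the gas phase. On the same geometry, the second method returns a 76.0 kcal/mol barrier in electronic energy above the minimum at the reactant end of the path at ωB97M-V/def2-TZVP//B3LYP-D3(BJ)/def2-SVP in the gas phase.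

I move on to the product end. There I check whether H8 has settled on C6, and how much of the three old bonds remains between the fragments. At that end, 99% into the stretch of the path in which the bonds change, the electronic energy at B3LYP-D3(BJ)/def2-SVP in the gas phase stands at 43.4 kcal/mol above the minimum at the reactant end of the path; C6-H8 is 1.12 Å long (bond order 0.82), N8-H8 is 1.94 Å long (0.04), C3-O1 is 2.59 Å long (0.01), C2-C6 is 2.32 Å long (0.07).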